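What happens to the atoms in this amidine step, and what barrier does it have?

Let us take it slowly, beginning with the groups around the reacting atoms in the reaction as drawn: `CC/[N:7]=[C:5](\c1ccncc1)[N:4](C)[C:8](C)=O>>CC[N:7](/[C:5](c1ccncc1)=[N:4]/C)[C:8](C)=O`. As drawn, from left to right, this step is a 1,3-shift of an acyl group between the two nitrogens of an amidine.

In the reactant, the central carbon C5 has three neighbours: N7, joined by a double bond; N4, joined by a single bond; and a pyridine ring, attached through the ring carbon opposite the ring nitrogen. N7 bears an ethyl group beside its double bond to C5, and nothing else. N4 has three neighbours: C5, a methyl group and the acetyl carbon C8. C8 itself carries a methyl group and a doubly bonded oxygen, and its remaining bond is the one to N4.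

The two nitrogens carry different alkyl groups, ethyl on N7 and methyl on N4, so the product is a different molecule from the reactant and no copy of it. Neither side has a formal charge, and both hold the same atoms.

Now the changes between the labelled atoms. C8-N4 breaks, and C8-N7 forms as the new bond. N4-C5 rises to a double bond, and C5-N7 drops to a single bond. C8 keeps its methyl group and its oxygen, and the pyridine ring stays on C5. In the product, N7 bears the acetyl group as well as its ethyl group, and N4 bears only its methyl group beside the new double bond to C5.

Electronic energies in the gas phase, barriers from the reactant at its lowest located minimum; both levels on geometries from B3LYP-D3(BJ)/def2-SVP. The barrier of this step: 30.6 kcal/mol at B3LYP-D3(BJ)/def2-SVP; 32.0 kcal/mol at ωB97M-V/def2-TZVP; the move, +1.4 kcal/mol. Its class, 49 steps computed alike, has a median of +1.4 kcal/mol for that change, with eight of ten from +0.8 kcal/mol to +2.0 kcal/mol: this step lies inside that span. Add the class's median to a barrier at B3LYP-D3(BJ)/def2-SVP: in eight of ten or more of these steps the sum lay within 0.6 kcal/mol of the barrier at ωB97M-V/def2-TZVP; on a next step of the class allow for as much. For this step too the sum came within the allowance: 32.0 kcal/mol, 0.0 kcal/mol from its barrier at ωB97M-V/def2-TZVP; without the median added the miss is 1.4 kcal/mol; this step is itself among the 49 steps counted.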